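I look at the drawing first. The methoxy reaction is `CC(=O)/[CH:3]=[N+:9](/C)[O-:1].CO[C:8]#[CH:4]>>CO[C:8]1=[CH:4][C@@H:3](C(C)=O)[N:9](C)[O:1]1`. An acetyl group sits on C3, and C3 is doubly bonded to N9. N9 carries a methyl group and O1. In the alkyne, C4 carries a hydrogen and C8 carries the methoxy group. Two bonds form, C3-C4 and O1-C8. C3-N9 drops to a single bond. The triple bond C4-C8 ends as a double bond, and the product is a ring of five atoms.

Now the one change. I replace the methoxy group by a cyclopropyl group, which gives the partner `[CH:4]#[C:8]C1CC1`. Everything else stays. The varied group stands directly on C8, and C8 is a reacting atom.

What can the structures alone suggest? The forecaster reasoned that the acetyl group would leave C3 electron-poor. The alkyne should then react best when it is electron-rich. It reasoned that the methoxy oxygen would feed the triple bond and concentrate negative charge on C4. It argued that C8 would then carry positive character for O1 to engage. The forecaster expected a cyclopropyl group to polarise the alkyne the same way, but far more weakly. It concluded that the methoxy member would have the lower barrier. It also guessed a size for the gap.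

Unless something else is named, an energy here is an electronic energy at ωB97M-V/def2-TZVP on geometries from B3LYP-D3(BJ)/def2-SVP in the gas phase and a barrier is counted from the separated molecules. The blind forecast that the methoxy member would have the lower barrier holds: the barrier in electronic energy above the separated molecules at ωB97M-V/def2-TZVP//B3LYP-D3(BJ)/def2-SVP in the gas phase for the cyclopropyl member, 11.6 kcal/mol, is higher than that for the methoxy member, 9.9 kcal/mol. On the size of the gap, the blind forecast of 3.0 kcal/mol for the gap by which the methoxy member would lie below the other, both barriers taken in electronic energy above the separated molecules at ωB97M-V/def2-TZVP//B3LYP-D3(BJ)/def2-SVP in the gas phase, came out 1.3 kcal/mol too large, which counts as a hit.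

I set the two members side by side. The barrier in electronic energy above the separated molecules at ωB97M-V/def2-TZVP//B3LYP-D3(BJ)/def2-SVP in the gas phase of the cyclopropyl member lies 1.7 kcal/mol above that of the methoxy member. I also want the barriers from the geometry calculation. The barrier in electronic energy above the separated molecules at B3LYP-D3(BJ)/def2-SVP in the gas phase for the methoxy member, 5.7 kcal/mol, is lower than that for the cyclopropyl member, 8.3 kcal/mol.

I take the transition states now. The methoxy member shows 2.17 Å for C3-C4 and 2.23 Å for O1-C8 at the transition state of the methoxy member. The cyclopropyl member shows 2.15 Å for C3-C4 and 2.13 Å for O1-C8 at the transition state of the cyclopropyl member. The varied group stands on C8. The bond to ask about is O1-C8. O1-C8 at the transition state of the methoxy member, 2.23 Å, is longer than that bond at the transition state of the cyclopropyl member, 2.13 Å.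

Now C3-C4, the other forming bond. By bond order is meant the Wiberg bond order in the IAO basis, at B3LYP-D3(BJ)/def2-SVP. The two members are about the same in the C3-C4 distance and the mean share of their change in bond order that the two forming bonds have made, all at the transition state.

How evenly do the two bonds change? The synchronicity at the transition state of the cyclopropyl member, 0.90, is larger than that at the transition state of the methoxy member, 0.84. And where on the path do the saddle points stand? The transition state is early in both members.

I go on to the end of the step, the closed ring. The reaction energy in electronic energy between the separate, relaxed molecules of the two sides at ωB97M-V/def2-TZVP//B3LYP-D3(BJ)/def2-SVP in the gas phase for the methoxy member, -62.0 kcal/mol, is lower than that for the cyclopropyl member, -51.5 kcal/mol.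

Does the O1-C8 distance at the transition state go along with the barrier here?

In this pair the lower barrier in electronic energy above the separated molecules at ωB97M-V/def2-TZVP//B3LYP-D3(BJ)/def2-SVP in the gas phase goes with the longer O1-C8 distance at the transition state.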